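Let us start with what is drawn. In `CO/[CH:6]=[CH:2]/[CH2:5][B:4](OC)OC` the boron B4 carries two methoxy groups and is bonded to the methylene carbon C5. The alkene C6-C2 sits next to it, and C6 bears a methoxy group of its own. The partner is `[CH2:3]=[O:1]`, with only hydrogens on C3. In the product `CO[C@@H:6]([CH:2]=[CH2:5])[CH2:3][O:1][B:4](OC)OC` C6-C3 forms and B4-O1 forms, while C5-B4 breaks. The reacting atoms make a ring of six atoms at the transition state, and the shape we look at is the boat.

What would one say without a computer? The forecaster reasoned that the two methoxy groups on boron make it a milder acid, which should keep the barrier from being very low. It reasoned that the methoxy group on C6 makes this carbon a stronger nucleophile (a mistake, since such a donor does that for the far alkene carbon, C2), and that the small aldehyde should help as well. The boat was expected to cost something against a chair. For the reaction energy the forecaster argued that a boron-oxygen bond and a carbon-carbon bond are gained for a carbon-boron bond and a carbonyl pi bond. It expected the lost conjugation of the enol ether to trim the release somewhat.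

Now we need a convention: energies are given in electronic energy at ωB97M-V/def2-TZVP//B3LYP-D3(BJ)/def2-SVP in the gas phase, unless something else is named, and a barrier is counted from the separated molecules. In the calculation we find a barrier of 11.7 kcal/mol in electronic energy above the separated molecules at ωB97M-V/def2-TZVP//B3LYP-D3(BJ)/def2-SVP in the gas phase. On the height of the saddle point: the blind forecast of 16.0 kcal/mol for the barrier in electronic energy above the separated molecules at ωB97M-V/def2-TZVP//B3LYP-D3(BJ)/def2-SVP in the gas phase came out 4.3 kcal/mol too high. The blind forecast of -25.0 kcal/mol for the reaction energy in electronic energy between the separate, relaxed molecules of the two sides at ωB97M-V/def2-TZVP//B3LYP-D3(BJ)/def2-SVP in the gas phase came out 20.9 kcal/mol too high.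

Next we walk through the kinds of energy. With the vibrations at rest included, we get a barrier of 14.3 kcal/mol in electronic energy with zero-point energy above the separated molecules at ωB97M-V/def2-TZVP//B3LYP-D3(BJ)/def2-SVP in the gas phase. The thermal step comes next: going from electronic energy to enthalpy at B3LYP-D3(BJ)/def2-SVP in the gas phase moves the barrier, counted from the separated molecules, by 0.9 kcal/mol, which counts as about the same. The free energy of activation is the free-energy difference between the transition state and the chosen starting point, thermal and entropic terms included. The computed value for our step is a barrier of 25.1 kcal/mol in free energy (low modes after Grimme, 1 M) above the separated molecules at ωB97M-V/def2-TZVP//B3LYP-D3(BJ)/def2-SVP in the gas phase.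

From where else can we count? The two partners form a complex, and from that zero the same saddle point shows a barrier of 17.0 kcal/mol in electronic energy above the complex of the two partners at ωB97M-V/def2-TZVP//B3LYP-D3(BJ)/def2-SVP in the gas phase.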